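Let us put the reactant on the board, `C[C:5](=[C:9](C)C)/[CH:2]=[CH:6]\O`, and read what hangs on the four reacting carbons. C9 carries two methyl groups, C5 carries one, C2 has only a hydrogen, and C6 has a hydrogen and the hydroxyl group. The chain runs C9, C5, C2, C6, with double bonds drawn between C5 and C9 and between C2 and C6.

From this one chain the data set holds two closures. In channel 2 we draw `C[C:5](=[C:9](C)C)/[CH:2]=[CH:6]\O>>C[C:5]12[C:9](C)(C)[CH:2]1[CH:6]2O`. Two new bonds appear: C5-C6 forms and C9-C2 forms, while C5-C9 drops to a single bond and C6-C2 drops to a single bond. The product `C[C:9]1(C)[CH:2]2[CH:6](O)[C:5]21C` is two three-membered rings sharing the bond between C5 and C2. In channel 1 we draw `C[C:5](=[C:9](C)C)/[CH:2]=[CH:6]\O>>C[C:5]1=[CH:2][C@@H:6](O)[C:9]1(C)C`. Here only one new bond appears: C9-C6 forms. C5-C9 drops to a single bond, C6-C2 drops to a single bond, and C5-C2 rises to a double bond. The product `C[C:5]1=[CH:2][C@@H:6](O)[C:9]1(C)C` is a four-membered ring with one double bond in it, the hydroxyl group on C6 next to the carbon with the two methyl groups. In both channels the reacting atoms make a ring of four at the saddle point.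

What would one say from the drawings alone? The forecaster reasoned that channel 1 needs only a twist of the open chain to join its two terminal carbons. It reasoned that a single new bond and a shifted double bond should cost a limited amount. The forecaster argued that the hydroxyl group might help the new bond at its terminus, and that the two methyl groups would push the chain toward closure. For channel 2 the forecaster pictured two bonds made at once in a chain doubled back on itself. It reasoned that the bicyclic product would be much the less stable of the two, and that the methyl-bearing carbons would make the closure awkward. The forecaster expected that channel 1 would have the lower barrier, and it expected a clear gap between the two.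

Now the saddle points, channel 2 to begin with. A word on our tools: the charges are IAO charges and the bond orders are of Wiberg's kind, in the IAO basis, at B3LYP-D3(BJ)/def2-SVP on the data set's geometries. The geometry shows C5-C6 at 1.57 Å and C9-C2 at 2.27 Å at the transition state of channel 2. On these two new bonds: C5-C6 is further along than C9-C2 at the transition state of channel 2. On where this saddle point lies between its two sides: the transition state of channel 2 is late. The charges there include a charge of -0.33 e on C2 at the transition state of channel 2 and a charge of 0.10 e on C9.

Turning to channel 1, the calculation gives C9-C6 measuring 2.27 Å at the transition state of channel 1. On its position: the transition state of channel 1 is central. At the carbon that bears the hydroxyl group, the charge on C6 at the transition state of channel 1, 0.06 e, is more negative than that at the transition state of channel 2, 0.09 e.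

We now need energies, and a convention for them: what follows is electronic energy at B3LYP-D3/TZVP in the gas phase wherever nothing else is named, with each barrier counted from the reactant as the data set optimised it on its own. The energies are the RGD1 data set's own, at B3LYP-D3/TZVP; the set assigned each saddle point to its reaction with a trained classifier and reports no path followed from any of them at a DFT level; bond orders and charges are ours, at B3LYP-D3(BJ)/def2-SVP on the data set's geometries.

Which product side costs what? The calculation finds that the reaction energy in electronic energy at B3LYP-D3/TZVP in the gas phase (between the molecules of the two sides, each as the data set optimised it on its own) on channel 1, 9.3 kcal/mol, is lower than that on channel 2, 29.9 kcal/mol.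

On the barriers themselves: the blind forecast that channel 1 would have the lower barrier holds: the barrier in electronic energy at B3LYP-D3/TZVP in the gas phase (above the reactant as the data set optimised it on its own) on channel 2, 72.9 kcal/mol, is higher than that on channel 1, 52.2 kcal/mol. Between the two, the barrier in electronic energy at B3LYP-D3/TZVP in the gas phase (above the reactant as the data set optimised it on its own) of channel 2 lies 20.7 kcal/mol above that of channel 1. For the fork as a whole, the calculation says that channel 1 is favoured over channel 2, of the channels that the data set holds from this reactant. On the size of the gap: the blind forecast of 12.0 kcal/mol for the gap by which channel 1 would lie below the other, both barriers taken in electronic energy at B3LYP-D3/TZVP in the gas phase (above the reactant as the data set optimised it on its own), came out 8.7 kcal/mol too small.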